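The forecaster could see the drawing of the step, the bonds that change, the level and the medium, and it saw none of the calculation's numbers. A synthetic chemist starts from the same drawing: `CC/[CH:5]=[N+:6](/C)[CH2-:2].CO/[CH:8]=[CH:4]/C>>CC[C@@H:5]1[N:6](C)[CH2:2][C@H:4](C)[C@H:8]1OC`. The step drawn here, read from left to right, is a 1,3-dipolar cycloaddition of an azomethine ylide to an alkene. Partner A is `[CH2-:2]/[N+:6](C)=[CH:5]\CC`, which bears C2, C5 and N6, and partner B is `C/[CH:4]=[CH:8]/OC`, which bears C4 and C8.

Reading the drawing, N6 carries a methyl group and sits between C2, a bare methylene end, and C5, which carries an ethyl group. Across the double bond of partner B, C8 carries the methoxy group and C4 carries a methyl group. Two new bonds form, C5-C8 and C2-C4, and a ring of five atoms closes around N6. C5-N6 drops to a single bond, and C8-C4 drops to a single bond.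

The forecaster reasoned that both partners would be rich in electrons, and it thought that their orbitals would match poorly. It expected that poor match to push the barrier up. The alkyl groups on both partners should add some further cost. The forecaster expected C2-C4 to be the shorter new bond at the transition state. It reasoned that C2 would be the most accessible and most nucleophilic carbon of partner A. It thought that C4 would carry the largest coefficient of the donor orbital of partner B. C5-C8 should stay noticeably longer, because the methoxy oxygen on C8 should tolerate a long bond. Both distances should stay well short of a full bond, so the forecaster judged that the transition state would be early.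

Now the saddle point itself. The optimised structure has a C5-C8 distance of 2.47 Å at the transition state. The forecast of 2.45 Å for C5-C8 is 0.02 Å shorter than the calculated value and counts as a hit. The other new bond comes out with a C2-C4 distance of 2.42 Å. The forecast of 2.20 Å for C2-C4 is 0.22 Å shorter than the calculated value. For comparison, the closed ring has a C5-C8 distance of 1.56 Å at the product end of the path and a C2-C4 distance of 1.55 Å.

Lengths are one measure, and bond orders are another. By bond order is meant the Wiberg bond order in the IAO basis, by charge the IAO charge, at B3LYP-D3(BJ)/def2-SVP. The bond order of C5-C8 at the transition state, 0.26, and that of C2-C4, 0.28, are about the same. The bonds of the two partners show a C5-N6 bond order of 1.27 at the transition state, a C8-C4 bond order of 1.57 and a C2-N6 bond order of 1.33. C5-C8 has made 26% of its change in bond order, and C2-C4 has made 27% of its change in bond order. The two forming bonds have made 26% of their change in bond order on average. At the transition state, C2-C4 and C5-C8 are about equally far along, with a synchronicity of 0.98 at the transition state. The path has a single stage. The blind forecast that the transition state would be early holds: the transition state is early.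

On charge, partner A has given up 0.10 e of charge at the transition state, and partner B has taken up 0.10 e of charge at the transition state. Next come the frontier orbitals of the two partners. Partner A has the HOMO of partner A at -4.1 eV at B3LYP-D3(BJ)/def2-SVP and the LUMO of partner A at 0.1 eV at B3LYP-D3(BJ)/def2-SVP. Partner B has the HOMO of partner B at -5.8 eV at B3LYP-D3(BJ)/def2-SVP and the LUMO of partner B at 0.9 eV at B3LYP-D3(BJ)/def2-SVP. Across the pair, the gap from the HOMO of partner B to the LUMO of partner A at B3LYP-D3(BJ)/def2-SVP, 5.9 eV, is larger than the gap from the HOMO of partner A to the LUMO of partner B at B3LYP-D3(BJ)/def2-SVP, 5.0 eV.

That leaves the energy. The level is ωB97M-V/def2-TZVP//B3LYP-D3(BJ)/def2-SVP in the gas phase, the energies are given in electronic energy and a barrier is counted from the separated molecules, unless something else is named. Getting the two partners into shape for the saddle point has its price: the electronic distortion energy of partner A at B3LYP-D3(BJ)/def2-SVP in the gas phase, 9.3 kcal/mol, and that of partner B, 9.2 kcal/mol, are about the same. Against that price stands an electronic interaction energy of -17.2 kcal/mol between the two distorted partners at the transition state at B3LYP-D3(BJ)/def2-SVP in the gas phase. Closing the ring comes with a reaction energy of -69.8 kcal/mol at ωB97M-V/def2-TZVP//B3LYP-D3(BJ)/def2-SVP in the gas phase, in electronic energy, between the separate, relaxed molecules of the two sides. For the climb to the saddle point, the calculation gives a 5.5 kcal/mol barrier at ωB97M-V/def2-TZVP//B3LYP-D3(BJ)/def2-SVP in the gas phase, in electronic energy, above the separated molecules. The blind forecast of 17.0 kcal/mol for the barrier in electronic energy above the separated molecules at ωB97M-V/def2-TZVP//B3LYP-D3(BJ)/def2-SVP in the gas phase lies 11.5 kcal/mol over the calculated value.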